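`CC(=O)[C:6]#[N+:1][O-:8].C[C:3](c1c(F)c(F)c(F)c(F)c1F)=[O:2]`

Student: Which bonds change when this nitrile oxide meets this ketone, and how high is the barrier?

Tutor: Let us take it slowly, and begin with what the drawing tells us. In the nitrile oxide, C6 carries an acetyl group and is joined by a triple bond to N1, which bears a formal positive charge. N1 is joined in turn to O8, which bears a formal negative charge. In the ketone, C3 is the carbonyl carbon, double-bonded to O2. It carries a methyl group and a pentafluorophenyl ring, and all five free positions of that ring hold a fluorine. Here is the reaction as drawn, with the labels on the reacting atoms: `CC(=O)[C:6]#[N+:1][O-:8].C[C:3](c1c(F)c(F)c(F)c(F)c1F)=[O:2]>>CC(=O)[C:6]1=[N:1][O:8][C@:3](C)(c2c(F)c(F)c(F)c(F)c2F)[O:2]1`.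

The step drawn here, read from left to right, is a 1,3-dipolar cycloaddition of a nitrile oxide to a carbonyl group.

Now compare the two sides. C6-O2 forms and O8-C3 forms, two new bonds in all. The product holds a five-membered ring. Walking round it, you meet C6, N1, O8, C3 and O2, and then you are back at C6. O2-C3 drops to a single bond. C6-N1 is drawn triple on the left and double on the right. C3 now carries four different substituents: the methyl group, the pentafluorophenyl ring, O2 and O8. The acetyl group stays on C6 on both sides of the drawing.

That much the structures tell us. To follow the path between the two sides, we need two conventions. Here the level is B3LYP-D3(BJ)/def2-SVP in the gas phase, energies are told in electronic energy and a barrier is measured from the complex of the two partners, save where something else is named. By bond order is meant the Wiberg bond order in the IAO basis, by charge the IAO charge.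

Keep your eye on C6-O2 and O8-C3, the two bonds being made: once 27% of the stretch of the path in which the bonds change lies behind, the electronic energy at B3LYP-D3(BJ)/def2-SVP in the gas phase has come to 16.4 kcal/mol above the complex of the two partners; C6-O2 measures 2.06 Å (bond order 0.19), O8-C3 measures 2.33 Å (0.15).

How high is the barrier, then? The climb comes out as an 18.3 kcal/mol barrier at B3LYP-D3(BJ)/def2-SVP in the gas phase, in electronic energy, above the complex of the two partners. Beside it stands a 19.8 kcal/mol barrier at ωB97M-V/def2-TZVP//B3LYP-D3(BJ)/def2-SVP in the gas phase, in electronic energy, above the complex of the two partners.

Where does the transition state lie? The transition state lies at 41% of the stretch of the path in which the bonds change.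

And how far have the forming bonds come by then? Early or late is judged here by the bond orders: on average the two forming bonds have come 31% of their way at the transition state (early under 40%, late over 60%), which makes it early; the place on the way, in per cent of the stretch, is a second measure.

The path runs in one stage.

Return now to C6-O2 and O8-C3: once 99% of the stretch of the path in which the bonds change lies behind, the electronic energy at B3LYP-D3(BJ)/def2-SVP in the gas phase has come to 12.9 kcal/mol below the complex of the two partners; C6-O2 measures 1.39 Å (bond order 1.00), O8-C3 measures 1.56 Å (0.83).

The point at 99% of that stretch is not the path's end: its energy stands 3.9 kcal/mol above the minimum at the product end of the path. The calculation gives a reaction energy of -16.8 kcal/mol at B3LYP-D3(BJ)/def2-SVP in the gas phase, in electronic energy, between the minima at the two ends of the path. On the same geometries the more reliable ωB97M-V/def2-TZVP gives this step a reaction energy of -26.6 kcal/mol.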